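What happens to the atoms in this ring opening, and how far apart do two calculations of its barrier lie?

Let us begin with the groups around the reacting atoms in the drawing: `[H]/N=C\[C-:4]1[CH2:6][N+:7]1(C)C>>[H]/N=C\[C:4](=[CH2:6])[N:7](C)C`. A class here gathers steps in which the same bonds change; in this step a carbon-nitrogen bond breaks and a carbon-carbon single bond becomes a double bond; its fellow members are steps that start from one molecule, from a public data set, recomputed here. For the class it counts which bonds change and which of them share an atom, nothing else in the molecule; no member has more than 10 non-hydrogen atoms.

C4 carries a formal negative charge and bears no hydrogen. Its three bonds go to C6, to N7 and to the carbon of an imine group, and it also holds the lone pair that goes with its charge. The imine carbon bears one hydrogen, and the imine nitrogen bears another. C6 is a methylene carbon, bonded to C4 and N7. N7 carries a formal positive charge and has four bonds: to C4, to C6 and to two methyl groups. The two formal charges therefore sit on directly bonded atoms. The reactant's ring has three members: C4, C6 and N7.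

N7-C6 breaks, and the ring opens. C4-C6 rises to a double bond. The product is an open chain with neither formal charge. C6 is now a terminal methylene carbon, and C4 bears the imine group and a neutral dimethylamino nitrogen, N7. The new double bond is joined to the imine double bond through the single bond from C4 to the imine carbon.

Both barriers are electronic energies in the gas phase, counted from the minimum at the reactant end of the path, on geometries from B3LYP-D3(BJ)/def2-SVP. The barrier of this step: 12.7 kcal/mol at B3LYP/def2-SVP; 13.2 kcal/mol at B3LYP-D3(BJ)/def2-SVP; the move, +0.5 kcal/mol. For that change the class's median is +0.2 kcal/mol over 87 steps computed alike; eight of ten lie between -0.1 kcal/mol and +0.5 kcal/mol; this step lies at the upper edge of that span. In the median the class hardly moves, by +0.2 kcal/mol: what matters is the allowance; for a next step of this class computed alike, add the class's median to its barrier at B3LYP/def2-SVP and allow 0.3 kcal/mol either way for the barrier at B3LYP-D3(BJ)/def2-SVP: of the steps counted, eight of ten or more bear that out. With nothing added this step's barriers at B3LYP/def2-SVP and at B3LYP-D3(BJ)/def2-SVP lie 0.5 kcal/mol apart; once the median is added the distance is 0.3 kcal/mol (the sum: 12.9 kcal/mol): within the allowance. The 87 steps counted include this step.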